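The forecaster in this case had the structures, the bonds that change, the level, the medium and the question asked, and it had no number of the calculation. The case under discussion is `FC(F)(F)[C:3](=[N+:5]=[N-:8])/[CH:7]=[N:4]/C1CCC1>>FC(F)(F)[c:3]1[n:5][n:8][n:4](C2CCC2)[cH:7]1`. The step drawn here, read from left to right, is a ring closure of an alpha-diazoimine to a 1,2,3-triazole.

The drawing can be read plainly. C3 carries the trifluoromethyl group and the diazo unit, whose nitrogens are N5 and the terminal N8, with a formal positive charge on N5 and a formal negative charge on N8. C3 is bonded to C7, and C7 is double-bonded to the imine nitrogen N4, which bears the cyclobutyl group. One bond is drawn as new, N4-N8, and none is drawn as breaking. In the drawn product C7-C3 gains double-bond character, and N4-C7 and C3-N5 each drop to a single bond. The product, `FC(F)(F)c1cn(C2CCC2)nn1`, is drawn with a five-membered ring.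

From these structures the forecaster reasoned that N4 would use its lone pair to attack N8. It argued that the trifluoromethyl group should make N8 a better acceptor for that lone pair. It thought that the cyclobutyl group would keep the lone pair nucleophilic. The forecaster judged the step to be strongly downhill, and it inferred that the forming bond should still be long at the transition state. It expected a facile closure, and it concluded that the transition state should sit early rather than central. From this reasoning it committed itself to a figure for the barrier and a figure for the N4-N8 distance.

The calculation can now take these questions in turn, beginning with the character of the path. The search for the saddle point ends on a structure with a single imaginary frequency of 160i cm-1. The path has a single stage.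

How high is the barrier? What follows is electronic energy at ωB97M-V/def2-TZVP on geometries from B3LYP-D3(BJ)/def2-SVP in the gas phase, with each barrier counted from the reactant at its lowest located minimum, wherever nothing else is named. One set of structures, the saddle point and the minima on both sides as optimised at B3LYP-D3(BJ)/def2-SVP, gives a barrier in electronic energy above the reactant at its lowest located minimum in the gas phase of 5.9 kcal/mol at B3LYP-D3(BJ)/def2-SVP, 5.8 kcal/mol at B3LYP-D3(BJ)/6-31G(d), 7.2 kcal/mol at B3LYP-D3(BJ)/def2-TZVP, 7.3 kcal/mol at ωB97X-D/def2-SVP and 8.3 kcal/mol at ωB97M-V/def2-TZVP. The blind forecast of 13.0 kcal/mol for the barrier in electronic energy above the reactant at its lowest located minimum at ωB97M-V/def2-TZVP//B3LYP-D3(BJ)/def2-SVP in the gas phase came out 4.7 kcal/mol too high.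

Two further questions concern energy. What does the whole step release? The calculation has a reaction energy of -28.0 kcal/mol in electronic energy between the reactant and the product, each at its lowest located minimum at ωB97M-V/def2-TZVP//B3LYP-D3(BJ)/def2-SVP in the gas phase. And how far does the surrounding medium move the barrier? At B3LYP-D3(BJ)/def2-SVP, in electronic energy, the SMD (solvation model based on density) continuum model of acetonitrile in place of the gas phase moves the barrier, counted from the reactant at its lowest located minimum, by 0.4 kcal/mol: the two values count as about the same. Likewise, at B3LYP-D3(BJ)/def2-SVP, in electronic energy, the SMD (solvation model based on density) continuum model of toluene in place of the gas phase moves the barrier, counted from the reactant at its lowest located minimum, by 0.5 kcal/mol: the two values count as about the same.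

The discussion can then leave energies and turn to the geometry of the one bond that is drawn as new. The optimised structures have N4-N8 at 1.35 Å at the product end of the path and N4-N8 at 2.35 Å at the transition state. The forecast of 2.05 Å for N4-N8 came out 0.30 Å too short.

What remains is the electronic description of the saddle structure. The bond orders are of Wiberg's kind, in the IAO basis and the charges are IAO charges, at B3LYP-D3(BJ)/def2-SVP. On the imine nitrogen, the calculation has -0.30 e on N4 at the reactant end of the path and -0.26 e on N4 at the transition state. On the terminal nitrogen of the diazo unit, the corresponding entries are -0.04 e on N8 at the reactant end of the path and -0.02 e on N8 at the transition state.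

How far have the bonds come? The saddle structure carries an N4-N8 bond order of 0.28, a C7-C3 bond order of 1.15 and an N4-C7 bond order of 1.76. The diazo unit, for its part, carries an N5-N8 bond order of 2.26. Expressed as progress along the path, N4-N8 stands at 18% of its change in bond order. Concerning the position of the saddle point on the path, the blind forecast that the transition state would be early holds: the transition state is early.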